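A: Start with `C[N:2]1[C:6](=O)[NH:9][CH2:7]1` as drawn. It is a ring of four atoms: N2, C6, N9 and C7. N2 carries a methyl group, C6 carries the carbonyl oxygen, N9 carries a hydrogen, and C7 is a methylene group between the two nitrogens.

B: And the products?

A: `[NH:9]=[CH2:7]` and `C[N:2]=[C:6]=O`. In the drawn structures C7-N2 breaks and N9-C6 breaks. These are opposite sides of the ring, so the molecule splits into two fragments.

B: The other two ring bonds stay. What happens to them?

A: C7-N9 rises to a double bond, giving the imine fragment. N2-C6 rises to a double bond, and with the carbonyl oxygen kept on C6 this gives the methyl isocyanate fragment.

B: So four bonds change, and all four atoms take part. What shape does the saddle point have?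

A: At the saddle point the reacting atoms form a ring of four atoms. The saddle point and the minima on both sides of it were optimised at B3LYP-D3(BJ)/def2-SVP, in the gas phase. Every other level is a single point on those geometries.

B: Then two questions are open. How high is the climb at the geometry's own level? And how does the number differ when another level is put on the same set of geometries?

A: The convention comes before any number: energies are given in electronic energy at B3LYP-D3(BJ)/def2-SVP in the gas phase, unless something else is named, and a barrier is counted from the minimum at the reactant end of the path.

B: Good. Now the climb itself.

A: For the splitting of the ring the calculation finds a barrier of 44.9 kcal/mol in electronic energy above the minimum at the reactant end of the path at B3LYP-D3(BJ)/def2-SVP in the gas phase.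

B: And where do the two fragments end up?

A: The product end is described by a reaction energy in electronic energy between the minima at the two ends of the path at B3LYP-D3(BJ)/def2-SVP in the gas phase that comes to 12.4 kcal/mol.

B: Take the remaining levels by name, beginning with the one that shares the basis set.

A: That single point yields a barrier of 45.1 kcal/mol in electronic energy above the minimum at the reactant end of the path at B3LYP/def2-SVP//B3LYP-D3(BJ)/def2-SVP in the gas phase. Set against the geometry's own level, in electronic energy in the gas phase, the change from B3LYP-D3(BJ)/def2-SVP to B3LYP/def2-SVP//B3LYP-D3(BJ)/def2-SVP moves the barrier, counted from the minimum at the reactant end of the path, by 0.1 kcal/mol, which counts as about the same.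

B: Next the two levels with the other basis set.

A: One of them returns a barrier of 48.6 kcal/mol in electronic energy above the minimum at the reactant end of the path at M06-2X/def2-TZVP//B3LYP-D3(BJ)/def2-SVP in the gas phase. As for its shift, in electronic energy in the gas phase, the change from B3LYP-D3(BJ)/def2-SVP to M06-2X/def2-TZVP//B3LYP-D3(BJ)/def2-SVP raises the barrier, counted from the minimum at the reactant end of the path, by 3.7 kcal/mol.

B: And its product end?

A: There it has a reaction energy in electronic energy between the minima at the two ends of the path at M06-2X/def2-TZVP//B3LYP-D3(BJ)/def2-SVP in the gas phase that comes to 12.6 kcal/mol.

B: The remaining level?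

A: Its single points come out as a barrier of 47.7 kcal/mol in electronic energy above the minimum at the reactant end of the path at ωB97M-V/def2-TZVP//B3LYP-D3(BJ)/def2-SVP in the gas phase, with a reaction energy in electronic energy between the minima at the two ends of the path at ωB97M-V/def2-TZVP//B3LYP-D3(BJ)/def2-SVP in the gas phase that comes to 13.7 kcal/mol.

B: And the shift?

A: Here, in electronic energy in the gas phase, the change from B3LYP-D3(BJ)/def2-SVP to ωB97M-V/def2-TZVP//B3LYP-D3(BJ)/def2-SVP raises the barrier, counted from the minimum at the reactant end of the path, by 2.7 kcal/mol.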